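`CC(C)[C:7]1=[C:3](C(C)(C)C)[O:1][C:2](=[O:4])[C:10]1=[O:9]`

Take nothing on trust but the drawing. A tert-butyl group sits on C3 and an isopropyl group sits on C7, and these two ring carbons share the ring double bond. O1 links C3 to C2. C2 carries O4 as a carbonyl oxygen, and C10 carries O9 in the same way. The reactant is a five-membered ring. The reaction as drawn is `CC(C)[C:7]1=[C:3](C(C)(C)C)[O:1][C:2](=[O:4])[C:10]1=[O:9]>>CC(C)[C:7]([C:3](C(C)(C)C)=[O:1])=[C:10]=[O:9].[C-:2]#[O+:4]`. As drawn, from left to right, this step is a loss of carbon monoxide from a furan-2,3-dione to an alpha-oxoketene. Two bonds break, O1-C2 and C2-C10, and C2 leaves with O4 as carbon monoxide. On the right of the arrow, C7-C3 drops to a single bond, while C10-C7 and O1-C3 each rise to a double bond and C2-O4 rises to a triple bond.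

The forecaster reasoned that C2-C10 should be the weakest link of the ring, since it joins two carbonyl carbons. It expected the lone pairs on O1 to keep C2 carbonyl-like after the carbon-carbon bond had gone. The forecaster concluded that C2-C10 should break well ahead of O1-C2, in two stages. The forecaster expected a central transition state, since the pull toward carbon monoxide and a conjugated ketene should keep it from lying very late. The forecaster judged that such a ring should lose carbon monoxide on mild heating.

Now for what the calculation says. The level is B3LYP-D3(BJ)/def2-SVP in the gas phase and the energies are given in electronic energy, unless something else is named; a barrier is counted from the minimum at the reactant end of the path. The bond orders are of Wiberg's kind, in the IAO basis.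

How long are O1-C2 and C2-C10 close to the reactant? At 2% of the stretch of the path in which the bonds change the electronic energy at B3LYP-D3(BJ)/def2-SVP in the gas phase is 6.5 kcal/mol above the minimum at the reactant end of the path, with O1-C2 at 1.46 Å (bond order 0.89), C2-C10 at 1.64 Å (0.82).

Do these two bonds go one after the other? The blind forecast that C2-C10 would change before O1-C2 along the path has the numbers leaning against it: they put O1-C2 ahead, though not by enough on every measure for a firm call. The calculation still marks each bond separately: O1-C2 reaches half of its change at 27% of the stretch of the path in which the bonds change, and C2-C10 reaches half of its change at 41% of that stretch. As for the shape of the path, the blind forecast that the path would run in two stages does not hold: along the path the bonds change in one stage.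

Where on the path does the transition state stand? The transition state lies at 54% of the stretch of the path in which the bonds change. And how far have the bonds come there? The blind forecast that the transition state would be central does not hold: judged by how far the bond changes have come at the transition state, 74% on average (under 40% early, over 60% late), the transition state is late; the per cent of the stretch says where it lies on the way, which is another measure.

How high is that saddle point? The calculation finds a barrier in electronic energy above the minimum at the reactant end of the path at ωB97M-V/def2-TZVP//B3LYP-D3(BJ)/def2-SVP in the gas phase that comes to 34.0 kcal/mol. Beside it stands a barrier in electronic energy above the minimum at the reactant end of the path at B3LYP-D3(BJ)/def2-SVP in the gas phase that comes to 34.6 kcal/mol. The blind forecast of 31.0 kcal/mol for the barrier in electronic energy above the minimum at the reactant end of the path at B3LYP-D3(BJ)/def2-SVP in the gas phase lies 3.6 kcal/mol under the calculated value.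

What remains of O1-C2 and C2-C10 where the stretch closes? At 100% of the stretch of the path in which the bonds change the electronic energy at B3LYP-D3(BJ)/def2-SVP in the gas phase is 30.2 kcal/mol above the minimum at the reactant end of the path, with O1-C2 at 2.49 Å (bond order 0.07), C2-C10 at 2.72 Å (0.04). At 100% of that stretch the path is not yet at its end: the energy there lies 7.2 kcal/mol above the minimum at the product end of the path. The step has a reaction energy in electronic energy between the minima at the two ends of the path at B3LYP-D3(BJ)/def2-SVP in the gas phase that comes to 23.0 kcal/mol.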